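`C[C:6](=O)[N:8](C)/[C:4](C)=[N:5]/c1cccc([N+](=O)[O-])c1`

An acetyl group and a methyl group sit on N8 of the reactant, a substituted phenyl ring sits on N5, and a methyl group sits on C4, the carbon that links these two nitrogens: `C[C:6](=O)[N:8](C)/[C:4](C)=[N:5]/c1cccc([N+](=O)[O-])c1>>C[C:6](=O)[N:5](c1cccc([N+](=O)[O-])c1)/[C:4](C)=[N:8]/C`. As drawn, from left to right, this step is a 1,3-shift of an acyl group between the two nitrogens of an amidine. The phenyl ring bears a nitro group in the position meta to N5. C6 is the carbonyl carbon of the acetyl group, double-bonded to its oxygen and single-bonded to a methyl group. In the reactant, C6 is bonded to N8, which also carries C4 and its methyl group, so N8 has three carbon neighbours and no double bond. N5 has two neighbours there, C4 and the phenyl ring, and C4 is double-bonded to N5. C6 passes from N8 to N5: the C6-N5 bond forms and the C6-N8 bond breaks. Between the two nitrogens, N8-C4 rises to a double bond and C4-N5 drops to a single bond. In the product, N5 has three carbon neighbours, C6, C4 and the phenyl ring, and N8 has two, C4 and its methyl group. Reactant and product are isomers, and neither carries a net charge; the formal charges of both stand on the nitro group alone. Barriers are heights above the reactant at its lowest located minimum; the level is B3LYP-D3(BJ)/def2-SVP throughout, and the kind of energy is electronic; the geometries are those optimised in the gas phase, and a solvent model enters by single-point energies on them. This step's barrier is 29.8 kcal/mol in the gas phase and 28.3 kcal/mol in a conductor-like polarizable continuum model of toluene; that makes a shift of -1.5 kcal/mol. Among the steps counted for the class, 86 in all, eight of ten shifts lie from -2.0 kcal/mol to -0.4 kcal/mol, around a median of -1.1 kcal/mol; this step is one of the counted; it lies within that span. Turning to a further step of this class, the barrier in the conductor-like model of toluene is estimated as the one in the gas phase less 1.1 kcal/mol; that estimate has a margin of 0.9 kcal/mol, the farthest that the span runs from its median; such a margin leaves the continuum model's own error aside; with 0.9 kcal/mol of margin on 1.1 kcal/mol, eight cases of ten share the sign of the shift, while its size runs from -2.0 kcal/mol to -0.4 kcal/mol. On the present step 29.8 kcal/mol less 1.1 kcal/mol comes out at 28.7 kcal/mol, while the conductor-like model of toluene gives 28.3 kcal/mol, so that 0.4 kcal/mol lies between the two, inside the margin; with nothing taken off the gap would be 1.5 kcal/mol.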